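`FC(F)[CH2:1][OH:6].CCCC[C:7](C)=[O:4]>>FC(F)[CH:1]=[O:6].CCCC[C@H:7](C)[OH:4]`

`FC(F)[CH2:1][OH:6].C[C:7](CC1OCCO1)=[O:4]>>FC(F)[CH:1]=[O:6].C[C@H:7](CC1OCCO1)[OH:4]`

Read from left to right, both reactions drawn here are of one class: each is an uncatalysed transfer of two hydrogens from an alcohol to a carbonyl group.

Both members start from the same alcohol, a difluoroethanol: C1 carries O6, H1 and a difluoromethyl group, and H6 sits on O6. Both also use a methyl ketone, with C7 double-bonded to O4 and bearing a methyl group and a methylene carbon. The bond changes are the same in the propyl member and the 1,3-dioxolan-2-yl member. Two bonds break, H1-C1 and O6-H6, and two form, H1-C7 and H6-O4. C1-O6 rises to a double bond and C7-O4 drops to a single bond.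

The one change lies on the ketone's methylene carbon. In the propyl member that carbon carries a propyl group, and the ketone is a straight chain of six carbons. In the 1,3-dioxolan-2-yl member it carries a five-membered ring of three carbons and two oxygens, joined through the carbon between the two oxygens. Either group stands two bonds from C7, on the carbon next to it. Both members give difluoroacetaldehyde, with C1 as its aldehyde carbon. The ketone becomes a secondary alcohol, with H1 and the hydroxyl group of O4 on C7.

All barriers here are electronic energies in the gas phase; no structure is optimised anew for either level: the geometries are those of B3LYP-D3(BJ)/def2-SVP; either member's barrier starts from the separated molecules; at 1.0 kcal/mol or less a gap counts as too close to call.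

At B3LYP/def2-SVP, the propyl member has a barrier of 31.0 kcal/mol and the 1,3-dioxolan-2-yl member one of 29.6 kcal/mol: the 1,3-dioxolan-2-yl member has the lower barrier, by 1.4 kcal/mol.

At B3LYP-D3(BJ)/def2-SVP the barrier is 25.1 kcal/mol for the propyl member and 22.5 kcal/mol for the 1,3-dioxolan-2-yl member, a gap of 2.6 kcal/mol with the 1,3-dioxolan-2-yl member as the lower.

The change from B3LYP/def2-SVP to B3LYP-D3(BJ)/def2-SVP moves the propyl member's barrier by -5.9 kcal/mol and the 1,3-dioxolan-2-yl member's by -7.1 kcal/mol; taken as the 1,3-dioxolan-2-yl member's barrier less the propyl member's, the gap is -1.4 kcal/mol at B3LYP/def2-SVP and -2.6 kcal/mol at B3LYP-D3(BJ)/def2-SVP, a move of 1.2 kcal/mol.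

Across 271 counted pairs of 267 reactions in this class, by size, the median move is 5.4 kcal/mol for a barrier and 0.6 kcal/mol for a gap, and eight gaps of ten move by 1.1 kcal/mol or less; 164 of the pairs have a gap that is called at B3LYP/def2-SVP: at B3LYP-D3(BJ)/def2-SVP the order is kept in 131 of these, turned round in none and too close to call in 33; the class's count takes in this pair too.

As for a further pair of this class, the gap at B3LYP/def2-SVP stands for the gap at B3LYP-D3(BJ)/def2-SVP, give or take 1.1 kcal/mol in eight cases of ten; a barrier by itself moves by 5.4 kcal/mol in the median, at least twice as far as a gap (0.6 kcal/mol); the 1.1 kcal/mol comes from the spread of the gaps' moves and says nothing of the error of either level.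

For this pair the gap's move is 1.2 kcal/mol: beyond the 1.1 kcal/mol that covers eight cases of ten; the order of the two holds, with the 1,3-dioxolan-2-yl member the lower at B3LYP/def2-SVP as at B3LYP-D3(BJ)/def2-SVP.

How often such an estimate holds was counted on some computed cases of the class; for further cases it may hold less often.

B3LYP-D3(BJ)/def2-SVP puts the barriers too low: on the same geometries ωB97M-V/def2-TZVP gives 35.0 kcal/mol for the propyl member and 33.3 kcal/mol for the 1,3-dioxolan-2-yl member.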